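The structures of `[CH2:1]=[S+:3][O-:4].c1ccc([C:2]#[CH:6])nc1>>c1ccc([C:2]2=[CH:6][CH2:1][S:3][O:4]2)nc1` show a methylene end, C1, doubly bonded to S3, and a pyridine ring on C2, one end of a carbon-carbon triple bond whose other end, C6, carries a hydrogen. As drawn, from left to right, this step is a 1,3-dipolar cycloaddition of a sulfine (a thiocarbonyl oxide) to an alkyne. Two molecules stand on the left. The sulfine `[CH2:1]=[S+:3][O-:4]` has a formal positive charge on S3 and a formal negative charge on O4, and O4 is bonded to S3 alone. The alkyne `[CH:6]#[C:2]c1ccccn1` is a terminal one, and C2 is attached to the ring carbon next to the pyridine nitrogen. One molecule stands on the right: `[CH:6]1=[C:2](c2ccccn2)[O:4][S:3][CH2:1]1`, with a five-membered ring made up of C1, C6, C2, O4 and S3, and with no formal charges. Two bonds are new. C1-C6 forms between the methylene carbon and the hydrogen-bearing alkyne carbon, and O4-C2 forms between the oxygen and the carbon bearing the pyridine ring. The double bond C1-S3 drops to a single bond, and the triple bond C6-C2 drops to a double bond. In the product, C1 is a methylene group between S3 and C6, and C2 is an alkene carbon bearing both O4 and the pyridine ring. The comparison is of electronic energies in the gas phase; both levels are run on one set of geometries, from B3LYP-D3(BJ)/def2-SVP; a reaction energy is the difference between the separate, relaxed molecules of the two sides. The reaction energy of this step is -70.1 kcal/mol at B3LYP-D3(BJ)/def2-SVP, -50.6 kcal/mol at B3LYP-D3(BJ)/def2-TZVP; that is a shift of +19.5 kcal/mol. Among the 679 steps counted for this class, the shift has its median at +19.0 kcal/mol; +17.7 kcal/mol to +20.7 kcal/mol holds eight of ten; this step is among those counted and lies inside that span. As to a further step of the class, its reaction energy at B3LYP-D3(BJ)/def2-SVP plus 19.0 kcal/mol stands for the one at B3LYP-D3(BJ)/def2-TZVP, give or take 1.7 kcal/mol (how far that span reaches from its median); such a margin covers the move from one level to the other and says nothing of the error left at the second. Applied to this step, the rule turns -70.1 kcal/mol into -51.1 kcal/mol (plus 19.0 kcal/mol); at B3LYP-D3(BJ)/def2-TZVP the calculation gives -50.6 kcal/mol; the difference, 0.5 kcal/mol, is inside the margin.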